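What is attached to the atoms that must react? In `COC(=O)[N+:7](=[O:1])[O-:8]` the nitrogen N7 carries an ester group and two terminal oxygens. O1 is drawn doubly bonded to N7, O8 is drawn singly bonded with a formal negative charge, and N7 bears a formal positive charge. In `[CH2:4]=[CH:3]OC` the double bond joins C3, which carries a methoxy group, to C4, a methylene end with only hydrogens on it.

Which bonds have to change? O1-C4 forms and O8-C3 forms, so the oxygen drawn with the double bond ends up on the methylene end, and the oxygen drawn with the negative charge ends up on the methoxy-bearing carbon. O1-N7 drops to a single bond, and C4-C3 drops to a single bond. The whole change reads `COC(=O)[N+:7](=[O:1])[O-:8].CO[CH:3]=[CH2:4]>>COC(=O)[N:7]1[O:1][CH2:4][C@H:3](OC)[O:8]1`. Its product `COC(=O)[N:7]1[O:1][CH2:4][C@H:3](OC)[O:8]1` holds a five-membered ring of N7, O1, C4, C3 and O8, with the ester group on N7 and the methoxy group on C3.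

So where is the fork? The bonds are the same on both paths, and the drawn product is the same too. What differs is the name each path goes by: one is endo, the other exo, and each has a transition state with the reacting atoms in a ring of five.

What might one say from the structures alone? The forecaster reasoned that endo and exo would differ in where the methoxy group stands relative to the ester-bearing nitrogen. The exo arrangement should keep the methoxy group away from the ester group. The endo arrangement might gain a weak attraction between the methoxy oxygen lone pairs and the carbonyl. The forecaster judged that this contact would count for less than the cost of having the groups close. The forecaster expected that the exo path would have the lower barrier, and it guessed a figure for the gap.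

Energies need a convention: what follows is electronic energy at ωB97M-V/def2-TZVP on geometries from B3LYP-D3(BJ)/def2-SVP in the gas phase wherever nothing else is named, with each barrier counted from the separated molecules. The blind forecast that the exo path would have the lower barrier does not hold: the barrier in electronic energy above the separated molecules at ωB97M-V/def2-TZVP//B3LYP-D3(BJ)/def2-SVP in the gas phase on the endo path, 19.3 kcal/mol, is lower than that on the exo path, 23.4 kcal/mol. As for the size of the separation, the blind forecast of 1.8 kcal/mol for the gap by which the exo path would lie below the other, both barriers taken in electronic energy above the separated molecules at ωB97M-V/def2-TZVP//B3LYP-D3(BJ)/def2-SVP in the gas phase, came out 5.9 kcal/mol too large.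

What does the separation come to in the calculation itself? The barrier in electronic energy above the separated molecules at ωB97M-V/def2-TZVP//B3LYP-D3(BJ)/def2-SVP in the gas phase of the exo path lies 4.1 kcal/mol above that of the endo path, and the endo path is favoured over the exo path, of the paths computed.

What, then, separates the two transition states? Bond orders enter here, and one definition is needed: by bond order is meant the Wiberg bond order in the IAO basis, at B3LYP-D3(BJ)/def2-SVP. Take the endo structure: O1-C4 at the endo transition state, 1.91 Å, is shorter than O8-C3, 2.08 Å. On the exo side, O8-C3 at the exo transition state, 2.06 Å, is longer than O1-C4, 1.93 Å. Do the two geometries part company anywhere, in distance, bond order or synchronicity? The two paths are about the same in the O1-C4 distance, the O8-C3 distance, the mean share of their change in bond order that the two forming bonds have made and the synchronicity, all at the transition state. Where on the path do the saddle points stand? The transition state is central in both paths.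

Do the two paths end at different energies? The reaction energy in electronic energy between the separate, relaxed molecules of the two sides at ωB97M-V/def2-TZVP//B3LYP-D3(BJ)/def2-SVP in the gas phase on the endo path, -25.1 kcal/mol, and that on the exo path, -25.4 kcal/mol, are about the same.

One check remains, on the level that produced the geometries: what do the same structures give there? The barrier in electronic energy above the separated molecules at B3LYP-D3(BJ)/def2-SVP in the gas phase on the exo path, 17.2 kcal/mol, is higher than that on the endo path, 12.1 kcal/mol.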